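`C[N:6]1[C:1](=[O:5])[C:3](=O)[CH:7]=[C:2]1C(F)F`

In the reaction as drawn, a methyl group sits on N6, a difluoromethyl group sits on C2, and C1 and C3 each carry a carbonyl oxygen: `C[N:6]1[C:1](=[O:5])[C:3](=O)[CH:7]=[C:2]1C(F)F>>C/[N:6]=[C:2](\C(F)F)[CH:7]=[C:3]=O.[C-:1]#[O+:5]`.

As drawn, from left to right, this step is a loss of carbon monoxide from a pyrrole-2,3-dione to an imidoylketene.

What does the reactant look like around its reacting atoms? It is a five-membered ring of N6, C1, C3, C7 and C2. The carbonyl carbon C1 is bonded to N6 and to C3, C7 carries one hydrogen and is double-bonded to C2, and C2 is bonded to N6.

Which bonds break? N6-C1 and C1-C3 break, and these are the two bonds that hold C1 in the ring. C1 leaves with O5 as carbon monoxide, drawn with a triple bond C1-O5, a formal negative charge on C1 and a formal positive charge on O5.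

What becomes of the remaining atoms? They form an open chain. N6-C2 rises to a double bond. C7-C2 drops to a single bond. C3-C7 rises to a double bond, and C3 now has two double bonds, one to C7 and one to its oxygen.

The zero of every barrier is the reactant at its lowest located minimum; the structures are the gas-phase ones throughout, and a solvent model is laid on them in single-point calculations; all barriers rest on electronic energies from B3LYP-D3(BJ)/def2-SVP.

For this step a barrier of 44.3 kcal/mol in the gas phase stands beside one of 48.5 kcal/mol in a conductor-like polarizable continuum model of acetonitrile, and the shift is +4.2 kcal/mol.

With 245 steps of this class counted, the shifts centre on a median of +5.1 kcal/mol, with eight of ten inside +4.0 kcal/mol to +6.0 kcal/mol; this step is one of the counted; it lies within that span.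

If a further step of this class is in question, the class's rule gives that step's barrier in the conductor-like model of acetonitrile as the one in the gas phase plus 5.1 kcal/mol, in most cases within 1.1 kcal/mol (so far does the span reach from its median); no error of a continuum model is in that margin, only the spread of the shift.

On the present step 44.3 kcal/mol plus 5.1 kcal/mol comes out at 49.4 kcal/mol; the calculation in the conductor-like model of acetonitrile gives 48.5 kcal/mol; the two lie 0.9 kcal/mol apart, inside the margin; without the 5.1 kcal/mol of the rule the gap is 4.2 kcal/mol.

How often such an estimate holds was counted on some computed cases of the class; for further cases it may hold less often.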